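`N#Cc1cccc([C@H:8]2[CH:4]=[CH:9][CH2:6][CH:7]=[CH:2]2)c1`

A benzene ring carrying a cyano group meta to its point of attachment sits on C8, a saturated carbon of a six-membered ring, and C8 also bears the hydrogen H8. The reaction as drawn is `N#Cc1cccc([C@H:8]2[CH:4]=[CH:9][CH2:6][CH:7]=[CH:2]2)c1>>N#Cc1cccc(-[c:8]2[cH:4][cH:9][cH:6][cH:7][cH:2]2)c1.[H][H]`. As drawn, from left to right, this step is a loss of dihydrogen from a cyclohexa-1,4-diene to an arene.

The reactant `N#Cc1cccc([CH:8]2[CH:4]=[CH:9][CH2:6][CH:7]=[CH:2]2)c1` holds two rings joined by one carbon-carbon bond. Its six-membered diene ring has C8 and C6 as saturated carbons, opposite each other across the ring. C6 carries no substituent: it bears H6 and a second hydrogen that remains in place. C8 is bonded to C4 and C2, and C6 to C9 and C7. The two double bonds of the ring are C4-C9 and C7-C2, and each joins a carbon next to C8 to a carbon next to C6. C4, C9, C7 and C2 each bear one hydrogen, and these four hydrogens remain in place. No bond of the cyano group or of the benzene ring on C8 changes. Two bonds to hydrogen break in this step, C8-H8 and C6-H6, and one bond forms, H8-H6, between hydrogens that start on opposite ring carbons. The four ring bonds drawn single in the reactant, C8-C4, C8-C2, C9-C6 and C6-C7, gain double-bond character, and C4-C9 and C7-C2, drawn double, become bonds of the new arene ring. What is new in the product `N#Cc1cccc(-[c:8]2[cH:4][cH:9][cH:6][cH:7][cH:2]2)c1` is a second benzene ring, built from the six carbons of the diene ring, in which C8 bears the cyano-substituted ring and no hydrogen and C6 bears one hydrogen; the other product is dihydrogen, `[H][H]`.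

Counted from the reactant at its lowest located minimum: electronic energies, gas phase, geometries from B3LYP-D3(BJ)/def2-SVP throughout. This step's barrier reads 49.3 kcal/mol at M06-2X/def2-TZVP and 49.0 kcal/mol at ωB97M-V/def2-TZVP, a move by -0.3 kcal/mol. Eight of ten of the 73 steps of its class computed alike show a move between -0.9 kcal/mol and -0.4 kcal/mol, with a median of -0.7 kcal/mol: this step lies over the upper end of that span. What to allow for on a next step of this class computed alike: 0.3 kcal/mol around the barrier at M06-2X/def2-TZVP with the class's median added, as in eight of ten or more of these steps. Tried on this step: 48.6 kcal/mol expected, 49.0 kcal/mol found at ωB97M-V/def2-TZVP: off by 0.4 kcal/mol, outside the allowance.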